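The question is what separates the four cycloaddition paths open to one pair of molecules, and what barrier each path has. All four start from the same two structures, the diene `O=[N+]([O-])/[CH:4]=[CH:7]/[CH:9]=[CH2:1]` and the dienophile `O=C1OCC[C:6]1=[CH2:8]`, and they differ in how these two meet. The diene carries the nitro group on C4, at one end of the chain C4, C7, C9, C1; the other end, C1, is a methylene end. The dienophile has its double bond C6-C8 outside a five-membered ring, and C6 is the ring carbon next to the carbonyl group.

Two bonds form on each path, and the ends of the diene can meet the ends of the dienophile in two ways. In the ortho orientation, drawn for the endo ortho path as `O=[N+]([O-])/[CH:4]=[CH:7]/[CH:9]=[CH2:1].O=C1OCC[C:6]1=[CH2:8]>>O=C1OCC[C@:6]12[C@H:4]([N+](=O)[O-])[CH:7]=[CH:9][CH2:1][CH2:8]2`, C1-C8 and C4-C6 form, and the carbon bearing the nitro group ends up bonded to C6. In the meta orientation, drawn for the endo meta path as `O=[N+]([O-])/[CH:4]=[CH:7]/[CH:9]=[CH2:1].O=C1OCC[C:6]1=[CH2:8]>>O=C1OCC[C@@:6]12[CH2:1][CH:9]=[CH:7][C@@H:4]([N+](=O)[O-])[CH2:8]2`, C1-C6 and C4-C8 form, and that carbon ends up bonded to C8. Each orientation comes as an endo and an exo path, with the same new bonds and with products that differ in the configuration at C6. The endo ortho path leads to `O=C1OCC[C@@:6]12[CH2:8][CH2:1][CH:9]=[CH:7][C@H:4]2[N+](=O)[O-]`, the exo ortho path to `O=C1OCC[C@:6]12[CH2:8][CH2:1][CH:9]=[CH:7][C@H:4]2[N+](=O)[O-]`, the endo meta path to `O=C1OCC[C@@:6]12[CH2:1][CH:9]=[CH:7][C@@H:4]([N+](=O)[O-])[CH2:8]2` and the exo meta path to `O=C1OCC[C@:6]12[CH2:1][CH:9]=[CH:7][C@@H:4]([N+](=O)[O-])[CH2:8]2`. In each product C9-C7 rises to a double bond, and C1-C9, C7-C4 and C8-C6 drop to single bonds. At each transition state the reacting atoms form a ring of six atoms.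

By bond order is meant the Wiberg bond order in the IAO basis, by charge the IAO charge, at B3LYP-D3(BJ)/def2-SVP. How far have the new bonds come at each transition state? How high is each barrier? How evenly do the two new bonds of a path develop?

For the two endo paths, the calculation finds that on average the two forming bonds stand at 35% of their change in bond order at the transition state of the endo ortho path, and that on average the two forming bonds stand at 35% of their change in bond order at the transition state of the endo meta path. For the two exo paths, on average the two forming bonds stand at 35% of their change in bond order at the transition state of the exo meta path, and on average the two forming bonds stand at 34% of their change in bond order at the transition state of the exo ortho path. Placed along the reaction coordinate, the transition state is early in all four paths.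

Now the barriers. Energies are given in electronic energy at ωB97M-V/def2-TZVP//B3LYP-D3(BJ)/def2-SVP in the gas phase and a barrier is counted from the separated molecules, unless something else is named. The endo ortho path has a 17.0 kcal/mol barrier in electronic energy above the separated molecules at ωB97M-V/def2-TZVP//B3LYP-D3(BJ)/def2-SVP in the gas phase on the endo ortho path. The endo meta path shows a 17.9 kcal/mol barrier in electronic energy above the separated molecules at ωB97M-V/def2-TZVP//B3LYP-D3(BJ)/def2-SVP in the gas phase on the endo meta path. The exo meta path comes to a 17.2 kcal/mol barrier in electronic energy above the separated molecules at ωB97M-V/def2-TZVP//B3LYP-D3(BJ)/def2-SVP in the gas phase on the exo meta path. The exo ortho path has a 16.7 kcal/mol barrier in electronic energy above the separated molecules at ωB97M-V/def2-TZVP//B3LYP-D3(BJ)/def2-SVP in the gas phase on the exo ortho path. The series spans a range of 1.2 kcal/mol between the lowest and the highest value of the barrier in electronic energy above the separated molecules at ωB97M-V/def2-TZVP//B3LYP-D3(BJ)/def2-SVP in the gas phase in the series.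

For the ortho pair, the barrier in electronic energy above the separated molecules at ωB97M-V/def2-TZVP//B3LYP-D3(BJ)/def2-SVP in the gas phase of the exo ortho path and that of the endo ortho path lie 0.3 kcal/mol apart, which counts as about the same. The exo ortho path and the endo ortho path lie too close to name a winner. Between the two orientations on the endo side, the barrier in electronic energy above the separated molecules at ωB97M-V/def2-TZVP//B3LYP-D3(BJ)/def2-SVP in the gas phase on the endo ortho path, 17.0 kcal/mol, and that on the endo meta path, 17.9 kcal/mol, are about the same. On the exo side, the barrier in electronic energy above the separated molecules at ωB97M-V/def2-TZVP//B3LYP-D3(BJ)/def2-SVP in the gas phase of the exo ortho path and that of the exo meta path lie 0.5 kcal/mol apart, which counts as about the same.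

Now the evenness of the two new bonds. In rising order of the synchronicity at the transition state: the endo ortho path, 0.66, and the exo ortho path, 0.68, about the same; the endo meta path, 0.83, and the exo meta path, 0.84, about the same. Which new bond has come further in the ortho pair? At the transition state of the endo ortho path, C4-C6 is less advanced than C1-C8, and at the transition state of the exo ortho path, C1-C8 is further along than C4-C6. And the carbon bearing the nitro group? In rising order of the charge on C4 at the transition state: the endo ortho path, -0.11 e, and the exo ortho path, -0.11 e, about the same; the endo meta path, -0.08 e, and the exo meta path, -0.08 e, about the same.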